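Both paths start from the same two molecules. `C[C:6](C)=[N+:3]=[N-:4]` is a diazo compound: two methyl groups stand on C6, C6 is joined to N3, and N3 to N4. `CCO[CH:5]=[C:7](C)C` is an enol ether: C5 carries the ethoxy group and one hydrogen, C7 carries two methyl groups, and a double bond joins these two carbons. On both paths two bonds form, and C6 and N4 add across that double bond. C5-C7 drops to a single bond, and so does C6-N3. Both products hold a five-membered ring with a nitrogen-nitrogen double bond.

Where, then, do the paths part? C7, the methyl-bearing carbon of the alkene, has two possible new neighbours. The methyl-bearing carbon at carbon path, `C[C:6](C)=[N+:3]=[N-:4].CCO[CH:5]=[C:7](C)C>>CCO[C@@H:5]1[N:4]=[N:3][C:6](C)(C)[C:7]1(C)C`, forms C6-C7 and N4-C5. The methyl-bearing carbon at nitrogen path, `C[C:6](C)=[N+:3]=[N-:4].CCO[CH:5]=[C:7](C)C>>CCO[CH:5]1[C:6](C)(C)[N:3]=[N:4][C:7]1(C)C`, forms N4-C7 and C6-C5. The two products are different ring isomers. Open for now are how far the new bonds have come at each transition state, what barrier each path shows, and what sets the two transition states apart.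

How wide are the forming bonds on the methyl-bearing carbon at carbon path? Each transition state holds a ring of five reacting atoms, and this optimised structure has 2.30 Å for C6-C7 and 2.31 Å for N4-C5 at the transition state of the methyl-bearing carbon at carbon path. Distance is one measure of progress, and bond order is another. Bond orders are Wiberg bond orders in the IAO basis, at B3LYP-D3(BJ)/def2-SVP. By that second measure, C6-C7 stands at 34% of its change in bond order at the transition state of the methyl-bearing carbon at carbon path, and N4-C5 stands at 31% of its change in bond order.

What does the rival saddle point look like? Its optimised structure has 2.26 Å for C6-C5 and 2.26 Å for N4-C7 at the transition state of the methyl-bearing carbon at nitrogen path. In bond order, C6-C5 stands at 35% of its change in bond order, and N4-C7 stands at 30% of its change in bond order.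

How high does each path reach from the shared starting molecules? Energies now enter the account. The setting, unless another is named: electronic energy, ωB97M-V/def2-TZVP//B3LYP-D3(BJ)/def2-SVP, the gas phase, with a barrier measured from the separated molecules. With that common zero in place, the calculation finds that going from the methyl-bearing carbon at carbon path to the methyl-bearing carbon at nitrogen path lowers the barrier in electronic energy above the separated molecules at ωB97M-V/def2-TZVP//B3LYP-D3(BJ)/def2-SVP in the gas phase by 2.5 kcal/mol, from 18.6 kcal/mol to 16.1 kcal/mol.

Which path does the comparison single out? On the computed barriers, the methyl-bearing carbon at nitrogen path is favoured over the methyl-bearing carbon at carbon path, of the paths computed.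

Do the two new bonds keep pace with each other on each path? For the one, C6-C7 and N4-C5 are about equally far along at the transition state of the methyl-bearing carbon at carbon path. For the other, C6-C5 and N4-C7 are about equally far along at the transition state of the methyl-bearing carbon at nitrogen path.

Where along the reaction coordinate do the two saddle points stand? In the calculation, the transition state is early in both paths.

What of the two ring products, measured against the starting molecules? Here the reaction energy in electronic energy between the separate, relaxed molecules of the two sides at ωB97M-V/def2-TZVP//B3LYP-D3(BJ)/def2-SVP in the gas phase on the methyl-bearing carbon at carbon path, -41.4 kcal/mol, is lower than that on the methyl-bearing carbon at nitrogen path, -40.2 kcal/mol.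

One further comparison remains, with the barriers taken from the method that produced the geometries. There, the barrier in electronic energy above the separated molecules at B3LYP-D3(BJ)/def2-SVP in the gas phase on the methyl-bearing carbon at carbon path, 14.3 kcal/mol, is higher than that on the methyl-bearing carbon at nitrogen path, 12.8 kcal/mol.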